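On the reactant side there are two molecules, and the whole change reads `[H]/[N:7]=[O+:6]/[CH-:3]O.C[CH3:1]>>C[CH2:1][CH:3](O)[O:6][NH2:7]`. One partner is a short chain: a carbon bearing a hydroxyl group and a formal negative charge, joined to a positively charged oxygen that is double-bonded to a nitrogen carrying one hydrogen. The other partner is ethane. C3-C1 forms, N7-H1 forms, and C1-H1 breaks. In the calculation, at the reactant end of the path the two partners lie side by side in one complex.

Reactant end of the path, transition state, product end: in that order, the named atoms' IAO charges, at B3LYP-D3(BJ)/def2-SVP, in e: C3 0.31, 0.32, 0.29; C1 -0.39, -0.44, -0.25; H1 0.14, 0.18, 0.25; N7 -0.53, -0.43, -0.37; O6 -0.11, -0.20, -0.34.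

N7 is the nitrogen at the end of the chain, double-bonded as drawn to the oxygen O6 and already carrying one hydrogen of its own. In the computed charges, the largest shift toward positive charge among the named atoms on the way to the transition state is N7's: 0.10 e. N7 is no end of the C1-H1 bond; it belongs to the other molecule, and it is the atom to which H1 becomes bonded. With ethane taken as one partner and the chain as the other, neither partner's net charge reaches 0.05 e at the transition state.

Once more in the order reactant end of the path, transition state, product end, the bonds that change, besides N7-O6, which goes from double to single as drawn, have these Wiberg orders (IAO basis, at B3LYP-D3(BJ)/def2-SVP): C3-C1 0.01, 0.29, 0.98; N7-H1 0.03, 0.44, 0.93; C1-H1 0.93, 0.49, 0.00; C3-O6 1.43, 1.25, 0.95.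

C1 is a methyl carbon of ethane and H1 is one of its hydrogens; C3 is the hydroxyl-bearing carbon of the chain. By the computed orders, among the bonds that form or break the one furthest along at the transition state is C1-H1, which breaks, at 48% of its change in bond order; the one least far along is C3-C1, which forms, at 29%. A synchronicity of 1 would mean that the bonds that form or break (C3-C1, N7-H1 and C1-H1) have all gone through the same share of their change in bond order at the transition state; it is 0.86, and the bonds that only change their order are not counted in it.

For inserting the chain into the C1-H1 bond of ethane, the calculation gives a barrier in electronic energy above the separated molecules at ωB97M-V/def2-TZVP//B3LYP-D3(BJ)/def2-SVP in the gas phase that comes to 17.5 kcal/mol.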